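The rings come first in answering how these amides turn. Case A, `N1(C(/C=C/c2cc(c(cc2)O)O)=O)CC[CH2:1][N:3]([CH2:7][C@@H]1C(=O)NO)[C:5](=[O:4])[c:6]1[cH:2]cccc1`, is built on a diazepane ring that holds both of its ring nitrogens; N3 carries the carbonyl carbon C5, and C5-C6 joins that carbonyl to a benzene ring, with C2 as a ring neighbour of C6. The other ring nitrogen carries an alkene chain ending in a dihydroxyphenyl ring, and the ring carbon bonded to C7 bears a hydroxamic acid group. Case B, `[O:13]=[C:10]([N:15]1[C@H:14](C[C@H](N)[CH2:8]1)[C:12]([NH:11][C@@H](C(=O)Nc1cnc2ccccc2c1)CCc1ccccc1)=O)[CH2:9]N`, is built on a pyrrolidine ring whose nitrogen N15 carries the carbonyl carbon C10, and C10-C9 leads to an amino group. The ring carbon C14 bears the amide carbon C12, whose nitrogen holds H11 and a chain reaching a phenyl ring and a quinoline ring. The step, each time, is a rotation around the carbon-nitrogen bond of a tertiary amide. In both drawings the nitrogen of the moving bond lies in the ring, and its carbonyl carbon lies outside the ring with an oxygen on it, O4 in case A and O13 in case B. A neural network potential named OrbMol v2 yielded the structures and energies. The differences sit around that bond: C5 bears an aromatic ring and C10 a methylene carbon, C7 and C1 are plain ring methylenes while C14 carries the amide arm and C8 is a ring methylene, and H11 stands on that arm, a few bonds from N15. The measure is gas-phase electronic energy, from the starting minimum. The calculation gives a barrier of 14.8 kcal/mol for case A. A single starting conformer stands behind each barrier. The step of case A ends 2.3 kcal/mol above its start, which leaves a barrier of 12.5 kcal/mol for the way back of case A. Follow the ring carbons on either side of the nitrogen now. C7 and C1 of case A trade places: C7 is on the side of O4 in the form it leaves, C1 in the form it reaches. Keep your eye on the oxygen as the reference point, and read each torsion against it. The torsion angle O4-C5-N3-C7 of case A is about 0° in the form it leaves, 62° at the saddle and about -155° in the form it reaches. The dihedral angle O4-C5-N3-C1 of case A is about -170° in the form it leaves, -63° in the transition state and about 0° in the form it reaches. At the transition state C7 and C1 of case A straddle the carbonyl plane and lean toward O4. At the saddle point C5-N3 of case A comes to 1.44 Å; it is 1.36 Å in the form it leaves and 1.38 Å in the form it reaches. The total of the bond angles around N3 of case A goes from 360° in the form it leaves to about 335° at the transition state and to 354° in the form it reaches. C5-O4 of case A goes from 1.23 Å in the form it leaves to 1.21 Å in the transition structure and to 1.22 Å in the form it reaches. Then follow the aromatic ring. C5-C6 of case A turns as well on the way, and at the saddle point the departure from flat about C5-C6 of case A comes to about 20°; it is about 65° in the form it leaves and about 45° in the form it reaches. The potential imitates ωB97M-V/def2-TZVPD. Now hold the same picture up against the pyrrolidine. Next comes a barrier of 20.1 kcal/mol for case B. The end of case B lies at 0.4 kcal/mol against the start, which counts as level. C14 and C8 of case B trade places: C14 is on the side of O13 in the form it leaves, C8 in the form it reaches. C10-N15 of case B goes from 1.36 Å in the form it leaves to 1.44 Å at the saddle point and to 1.37 Å in the form it reaches. H11 is worth watching here, on the arm at C14. The distance H11···N15 of case B goes from 2.3 Å in the form it leaves to 3.1 Å in the transition state and to 2.3 Å in the form it reaches. One transition state was computed per molecule, and others may exist. A turn about C9-C10 of case B comes with the motion, and a turn about C14-C12 of case B comes with the motion. Put the figures side by side. From case A to case B the barrier goes up by 5.3 kcal/mol. The ring, the group on the carbonyl carbon and the arm bearing H11 all belong to the separate drawings. These are different molecules, so a gap in barrier need not come from the axis alone.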